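Draw the two partners and see what sits where: `CO[c:2]1[cH:5][cH:3]o[cH:9]1.FC(F)[CH:8]=[O:1]>>CO[C:2]1=[CH:5][C@@H:3]2O[C@H:9]1[O:1][C@H:8]2C(F)F`. The ring is a furan with a methoxy group on C2, and the partner is the aldehyde `[O:1]=[CH:8]C(F)F`, with a difluoromethyl group on C8. The bromo member, `Br[c:2]1[cH:5][cH:3]o[cH:9]1`, carries bromine on that same ring carbon and is otherwise the same molecule. The ring carbons C3 and C9 are the two that take new bonds: C3-C8 forms to the aldehyde carbon, and C9-O1 forms to the aldehyde oxygen. C8-O1 drops to a single bond, and C5-C2 rises to a double bond in the product. C2 forms no new bond of its own, but it stands right next to C9, so the changed group sits one atom away from a reacting carbon. In both members the reacting atoms form a ring of six atoms at the transition state, which is exo with respect to the difluoromethyl group.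

From the structures the forecaster expected the two fluorine atoms to pull density from the carbonyl. It reasoned that the furan's willingness to give up electron density would govern the reaction. A methoxy group should donate through its lone pair and make the ring a better partner, while bromine should leave it a slightly poorer one. The forecaster expected the methoxy member to have the lower barrier and guessed a size for the gap.

The setting, unless another is named: electronic energy, ωB97M-V/def2-TZVP//B3LYP-D3(BJ)/def2-SVP, the gas phase, with a barrier measured from the separated molecules. The blind forecast that the methoxy member would have the lower barrier holds: the barrier in electronic energy above the separated molecules at ωB97M-V/def2-TZVP//B3LYP-D3(BJ)/def2-SVP in the gas phase for the methoxy member, 17.3 kcal/mol, is lower than that for the bromo member, 18.5 kcal/mol. With bromine in place of methoxy on C2, the barrier in electronic energy above the separated molecules at ωB97M-V/def2-TZVP//B3LYP-D3(BJ)/def2-SVP in the gas phase of the bromo member lies 1.2 kcal/mol above that of the methoxy member. The blind forecast of 2.0 kcal/mol for the gap by which the methoxy member would lie below the other, both barriers taken in electronic energy above the separated molecules at ωB97M-V/def2-TZVP//B3LYP-D3(BJ)/def2-SVP in the gas phase, came out 0.8 kcal/mol too large, which counts as a hit.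

Now the transition states, one bond at a time. The changed group stands next to C9. The bond to look at is C9-O1. The optimised structures have C9-O1 at 2.07 Å at the transition state of the methoxy member, against C9-O1 at 2.04 Å at the transition state of the bromo member. The other new bond shows C3-C8 at 1.86 Å at the transition state of the methoxy member, against C3-C8 at 1.89 Å at the transition state of the bromo member.

Lengths are one measure, and bond orders are another. Bond orders are Wiberg bond orders in the IAO basis, at B3LYP-D3(BJ)/def2-SVP. At the transition state of the methoxy member, C9-O1 is less advanced than C3-C8, and at the transition state of the bromo member, C3-C8 is further along than C9-O1. The two members are about the same in the share of its change in bond order that C3-C8 has made and the share of its change in bond order that C9-O1 has made, all at the transition state. Along the path, the transition state is central in both members.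

The step ends at the bridged acetals `COC1=C[C@@H]2O[C@H]1O[C@H]2C(F)F` and `FC(F)[C@H]1O[C@H]2O[C@@H]1C=C2Br`. The reaction energy in electronic energy between the separate, relaxed molecules of the two sides at ωB97M-V/def2-TZVP//B3LYP-D3(BJ)/def2-SVP in the gas phase for the methoxy member, -11.2 kcal/mol, is lower than that for the bromo member, -6.8 kcal/mol. For the level behind the geometries, the barrier in electronic energy above the separated molecules at B3LYP-D3(BJ)/def2-SVP in the gas phase for the bromo member, 16.2 kcal/mol, is higher than that for the methoxy member, 14.6 kcal/mol.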